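How much of the new bond is already there when this molecule stands at the top of its barrier? Start with the drawing: `O=CC1CC[C:4](=[O+:9][O-:3])CC1>>O=CC1CC[C:4]2(CC1)[O:9][O:3]2`. The step drawn here, read from left to right, is a closure of a carbonyl oxide to a dioxirane.

Read the left side. A six-membered carbon ring carries an aldehyde group on one carbon and the reacting unit on the carbon opposite. In that unit C4 is double-bonded to O9, which bears a formal positive charge, and O9 is single-bonded to O3, which bears a formal negative charge. On the right, C4-O3 forms, so a ring closes through C4, O9 and O3. C4-O9 drops to a single bond. The two oxygens stay bonded to each other, and the aldehyde group is drawn alike on both sides.

What has to be known now? Does the path pause at an intermediate between these two drawings, or run straight through? Along the path the bonds change in one stage. The saddle point carries a single imaginary frequency of 457i cm-1.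

How close are the closing atoms there? The optimised structure has C4-O3 measuring 2.02 Å at the transition state, to be set beside C4-O3 measuring 1.40 Å at the product end of the path. A distance leaves the sharing of electrons open, and that calls for bond orders. Here the bond orders are of Wiberg's kind, in the IAO basis and the charges are IAO charges, at B3LYP-D3(BJ)/def2-SVP. The saddle point has a bond order of 0.35 for C4-O3 at the transition state and a bond order of 1.35 for C4-O9. C4-O3 has made 7% of its change in bond order. The saddle point is early.

Which of the two closing atoms changes its charge on the way there? The carbon appears as C4 with a charge of 0.29 e at the reactant end of the path, beside C4 with a charge of 0.43 e at the transition state. The terminal oxygen appears as O3 with a charge of -0.46 e at the reactant end of the path, beside O3 with a charge of -0.44 e at the transition state.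

What does reaching this point cost? For the energies, the level is ωB97M-V/def2-TZVP//B3LYP-D3(BJ)/def2-SVP in the gas phase, the energies are given in electronic energy and a barrier is counted from the minimum at the reactant end of the path, unless something else is named. The closure has a barrier of 19.3 kcal/mol in electronic energy above the minimum at the reactant end of the path at ωB97M-V/def2-TZVP//B3LYP-D3(BJ)/def2-SVP in the gas phase.

And where does the step end? The closed ring comes with a reaction energy of -25.9 kcal/mol in electronic energy between the minima at the two ends of the path at ωB97M-V/def2-TZVP//B3LYP-D3(BJ)/def2-SVP in the gas phase.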